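The drawing of the step shows which groups sit on and next to its reacting atoms: `CC(N)/[C:5](C)=[CH:3]/[N:6]=[CH:4]\C>>C[C@H](N)[C@:5]1(C)/[N+:6](=[CH:4]/C)[CH-:3]1`. A carbon-nitrogen bond forms and a carbon-carbon double bond becomes a single bond: this step and the other members of its class, steps that start from one molecule, taken from a public data set and computed anew, share this pattern of bonds. Membership goes by the changing bonds and by which of them share an atom, not by what else the molecule bears; the largest member has 10 non-hydrogen atoms. The reactant is a single open-chain molecule, neutral as drawn, with no formal charge on any atom. Its four reacting atoms form an unbranched run, C5, C3, N6, C4, in which C5-C3 and C4-N6 are double bonds and a single bond links C3 to N6. C5 bears a methyl group and a carbon that holds a methyl group, a hydrogen and an amino group, which places the amino nitrogen two bonds from C5. C3 bears one hydrogen. N6 bears no hydrogen. C4 bears one hydrogen and a methyl group. In the reactant, C3 stands between C5 and N6. In the step, C5-N6 forms between these two atoms, and C5-C3 drops to a single bond. The product holds a new three-membered ring of C5, C3 and N6. C5 now has four neighbours and is drawn as a stereocentre, N6 has three neighbours and a formal positive charge, and C3 carries a formal negative charge. B3LYP-D3(BJ)/def2-SVP, gas phase, for energies, geometries and harmonic frequencies alike; in this class one molecule passes through the saddle point, and both barriers count from the minimum at the reactant end of the path. At absolute zero the vibrations still hold energy, the zero-point energy; its change up to the saddle point corrects the electronic barrier. -1.9 kcal/mol: that is the correction of this step, whose barrier is 62.6 kcal/mol in electronic energy and 60.7 kcal/mol with zero-point energy. Over 77 counted steps of the class: a median correction of -2.0 kcal/mol, -2.7 kcal/mol to -1.3 kcal/mol for four in five; this step's correction lies inside that range. An estimate for a further step of the class: its electronic barrier with 2.0 kcal/mol taken off, give or take 0.7 kcal/mol; at least four counted steps in five bear that out. What the median correction gives here, 60.6 kcal/mol, misses the computed 60.7 kcal/mol by 0.1 kcal/mol: inside the margin.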